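Take the diazo compound `CC[C:1](C)=[N+:2]=[N-:4]`: its carbon C1 carries a methyl and an ethyl group and is joined to N2, with N4 at the end of the chain. It meets one of two terminal alkynes, `COC(=O)CC[C:9]#[CH:3]` or `FC(F)(F)OC[C:9]#[CH:3]`. In each alkyne C3 carries a hydrogen and C9 carries a methylene. The one change hangs on that methylene: a (methoxycarbonyl)methyl group in one reaction, a trifluoromethoxy group in the other. The methylene stands next to a reacting atom, and the changed group is attached beyond it.

As drawn, the two reactions are `CC[C:1](C)=[N+:2]=[N-:4].COC(=O)CC[C:9]#[CH:3]>>CC[C@@:1]1(C)[N:2]=[N:4][C:9](CCC(=O)OC)=[CH:3]1` and `CC[C:1](C)=[N+:2]=[N-:4].FC(F)(F)OC[C:9]#[CH:3]>>CC[C@:1]1(C)[N:2]=[N:4][C:9](COC(F)(F)F)=[CH:3]1`. C1-C3 forms, N4-C9 forms, and a ring of five atoms closes.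

What should the change do to the barrier? The forecaster pictured the diazo compound as an electron-rich partner whose filled orbital would meet the empty orbital of the alkyne. It reasoned that a more electron-poor alkyne would then react through a lower barrier. The forecaster argued that the trifluoromethoxy group would pull strongly on the triple bond through its one methylene. The ester group was expected to pull more weakly, since two methylenes would stand between it and C9. The forecaster concluded that the trifluoromethoxy member would have the lower barrier, and it guessed a figure for the gap.

What follows is electronic energy at ωB97M-V/def2-TZVP on geometries from B3LYP-D3(BJ)/def2-SVP in the gas phase, with each barrier counted from the separated molecules, wherever nothing else is named. The blind forecast that the trifluoromethoxy member would have the lower barrier holds: the barrier in electronic energy above the separated molecules at ωB97M-V/def2-TZVP//B3LYP-D3(BJ)/def2-SVP in the gas phase for the trifluoromethoxy member, 8.2 kcal/mol, is lower than that for the (methoxycarbonyl)methyl member, 11.0 kcal/mol. On the size of the gap, the blind forecast of 1.5 kcal/mol for the gap by which the trifluoromethoxy member would lie below the other, both barriers taken in electronic energy above the separated molecules at ωB97M-V/def2-TZVP//B3LYP-D3(BJ)/def2-SVP in the gas phase, came out 1.3 kcal/mol too small, which counts as a hit. The barrier in electronic energy above the separated molecules at ωB97M-V/def2-TZVP//B3LYP-D3(BJ)/def2-SVP in the gas phase of the (methoxycarbonyl)methyl member lies 2.8 kcal/mol above that of the trifluoromethoxy member.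

What do the two transition states look like? Each member has one with a ring of five reacting atoms. By bond order is meant the Wiberg bond order in the IAO basis, at B3LYP-D3(BJ)/def2-SVP. How far along the path do they stand? The transition state is early in both members.

Which share of their change have the forming bonds C1-C3 and N4-C9 made there? The two members are about the same in the mean share of their change in bond order that the two forming bonds have made, the share of its change in bond order that C1-C3 has made and the share of its change in bond order that N4-C9 has made, all at the transition state.

How evenly do the two bonds change? The synchronicity at the transition state of the trifluoromethoxy member, 0.77, is smaller than that at the transition state of the (methoxycarbonyl)methyl member, 0.83.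

Where does the step end? The products `CC[C@:1]1(C)[CH:3]=[C:9](CCC(=O)OC)[N:4]=[N:2]1` and `CC[C@@:1]1(C)[CH:3]=[C:9](COC(F)(F)F)[N:4]=[N:2]1` each hold a ring of five atoms: C1, N2, N4, C9 and C3. For the energy of the whole step, the reaction energy in electronic energy between the separate, relaxed molecules of the two sides at ωB97M-V/def2-TZVP//B3LYP-D3(BJ)/def2-SVP in the gas phase for the trifluoromethoxy member, -63.3 kcal/mol, is lower than that for the (methoxycarbonyl)methyl member, -60.4 kcal/mol.

A last look goes to the two barriers at the level of the geometries: the barrier in electronic energy above the separated molecules at B3LYP-D3(BJ)/def2-SVP in the gas phase for the (methoxycarbonyl)methyl member, 6.6 kcal/mol, is higher than that for the trifluoromethoxy member, 5.1 kcal/mol.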